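I start with the drawing: `C[S@@+:9]([CH2-:8])[CH2:2][CH2:1]c1ncco1>>C[S:9][CH3:8].c1coc([CH:1]=[CH2:2])n1`. S9 has a formal positive charge and carries a methyl group. C8 is a methylene with a formal negative charge, bonded straight to S9. C2 is a methylene that links S9 to C1. C1 bears H1 and the oxazole ring.

Now the changes. H1-C8 forms. H1-C1 breaks. C2-S9 breaks. C1-C2 rises to a double bond. That leaves two neutral molecules, `CSC` and `C=Cc1ncco1`. The step drawn here, read from left to right, is an alpha',beta elimination of a free sulfonium ylide over five centres, the ylide carbon taking the beta hydrogen, giving an alkene and a sulfide. At the transition state the reacting atoms form a ring of five atoms.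

How high is the climb, and how far down does the step go? I take the forecaster's reasoning from the structures. The forecaster reasoned that C8 was a strong internal base already held in place. It reasoned that the oxazole ring made H1 noticeably acidic. It expected the neutral sulfide to leave easily from the cationic sulfur. The forecaster judged the bending of the carbon-hydrogen-carbon arrangement to be the main cost. The forecaster thought the separated charges of the reactant would cost energy. It expected two neutral closed-shell molecules to lie strongly downhill of that. It expected conjugation of the new double bond with the ring to add further stabilization. It assumed that splitting into two pieces would help too.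

Now I need a convention. Here it is: unless the sentence names something else, read every energy as electronic energy at ωB97M-V/def2-TZVP on geometries from B3LYP-D3(BJ)/def2-SVP in the gas phase and every barrier as measured from the reactant at its lowest located minimum. The calculation gives a 10.9 kcal/mol barrier at ωB97M-V/def2-TZVP//B3LYP-D3(BJ)/def2-SVP in the gas phase, in electronic energy, above the reactant at its lowest located minimum. The blind forecast of 18.0 kcal/mol for the barrier in electronic energy above the reactant at its lowest located minimum at ωB97M-V/def2-TZVP//B3LYP-D3(BJ)/def2-SVP in the gas phase proved 7.1 kcal/mol too high.

I hold the geometries fixed and change the method. The barrier in electronic energy above the reactant at its lowest located minimum in the gas phase, always with the saddle point and the minima on both sides as optimised at B3LYP-D3(BJ)/def2-SVP, comes to 4.6 kcal/mol at B3LYP-D3(BJ)/def2-SVP, 7.3 kcal/mol at M06-2X/6-31G(d), 4.3 kcal/mol at PBE0-D3(BJ)/def2-SVP, 6.6 kcal/mol at ωB97X-D/def2-SVP and 10.9 kcal/mol at ωB97M-V/def2-TZVP. Now the shifts, one at a time. With B3LYP-D3(BJ)/def2-SVP as the reference, M06-2X/6-31G(d)//B3LYP-D3(BJ)/def2-SVP gives a barrier, counted from the reactant at its lowest located minimum, that is 2.7 kcal/mol higher, in electronic energy in the gas phase. Next one. With B3LYP-D3(BJ)/def2-SVP as the reference, ωB97X-D/def2-SVP//B3LYP-D3(BJ)/def2-SVP gives a barrier, counted from the reactant at its lowest located minimum, that is 2.0 kcal/mol higher, in electronic energy in the gas phase. One remains. With B3LYP-D3(BJ)/def2-SVP as the reference, PBE0-D3(BJ)/def2-SVP//B3LYP-D3(BJ)/def2-SVP moves the barrier, counted from the reactant at its lowest located minimum, by no more than 0.3 kcal/mol, in electronic energy in the gas phase: the two values count as about the same.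

Where does the step lead? The path ends with a reaction energy of -33.1 kcal/mol at ωB97M-V/def2-TZVP//B3LYP-D3(BJ)/def2-SVP in the gas phase, in electronic energy, between the minima at the two ends of the path. I also note a reaction energy of -39.4 kcal/mol at B3LYP-D3(BJ)/def2-SVP in the gas phase, in electronic energy, between the minima at the two ends of the path. I finish with a reaction energy of -29.1 kcal/mol at ωB97M-V/def2-TZVP//B3LYP-D3(BJ)/def2-SVP in the gas phase, in electronic energy, between the separate, relaxed molecules of the two sides. The blind forecast of -35.0 kcal/mol for the reaction energy in electronic energy between the separate, relaxed molecules of the two sides at ωB97M-V/def2-TZVP//B3LYP-D3(BJ)/def2-SVP in the gas phase proved 5.9 kcal/mol too low.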